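`O[O:5][CH:8](O)[CH:3]=[O:6]`

The ring of atoms in which the bonds change is the four-atom ring of C3, O5, C8 and O6 at the saddle point of `O[O:5][CH:8](O)[CH:3]=[O:6]>>O[O:5][CH:3]1[O:6][CH:8]1O`. A class here gathers steps in which the same bonds change; in this step two carbon-oxygen bonds form, a carbon-oxygen bond breaks and a carbon-oxygen double bond becomes a single bond; its fellow members are steps that start from one molecule, from two public data sets, recomputed here. For the class it counts which bonds change and which of them share an atom, nothing else in the molecule; no member has more than 10 non-hydrogen atoms. The starting molecule is a chain of two carbons, C3 and C8, joined by a single bond. C3 is an aldehyde carbon: it bears one hydrogen and a double bond to O6. C8 bears one hydrogen, a hydroxyl group and a hydroperoxy group, and that group is held to C8 through its inner oxygen, O5. Each of the four reacting atoms stands on two of the changing bonds. At the carbon that bears the hydroperoxy group, C8-O5 breaks, and C3-O5 forms in the same step, which gives that group a new home on the aldehyde carbon. The aldehyde oxygen O6 takes up a new bond to the other carbon, C8-O6, and C3-O6 drops to a single bond. The product is an epoxide: C3, O6 and C8 form a three-membered ring, C3 now bears the hydroperoxy group and one hydrogen, and C8 bears the hydroxyl group and one hydrogen. In this class one molecule passes through the saddle point; its barriers here are measured from the minimum at the reactant end of the path, at B3LYP-D3(BJ)/def2-SVP, gas phase, on that level's own geometries and harmonic frequencies. Zero-point energy is what a molecule's vibrations keep at absolute zero; a barrier takes in its change from starting point to saddle point. This step's barrier: 58.0 kcal/mol in electronic energy, 56.5 kcal/mol with zero-point energy; the correction is -1.5 kcal/mol. The class is counted over 65 steps: their median correction is -1.8 kcal/mol, and four in five of them fall between -3.2 kcal/mol and -1.1 kcal/mol; the step told here lies inside that range. Taking 1.8 kcal/mol off the electronic barrier of each of these steps gave the one with zero-point energy to within 1.4 kcal/mol in at least four cases in five: the margin to keep. 58.0 kcal/mol less 1.8 kcal/mol leaves 56.2 kcal/mol; computed: 56.5 kcal/mol; the gap, 0.3 kcal/mol, lies inside the margin.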